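`c1cc([C@@H:2]2[CH:1]=[CH:9][CH2:3][N:6]=[N:5]2)co1>>c1cc(/[CH:2]=[CH:1]\[CH:9]=[CH2:3])co1.[N:5]#[N:6]`

`c1cc([C@@H:2]2[CH:1]=[CH:9][CH2:3][N:6]=[N:5]2)ccn1>>c1cc(/[CH:2]=[CH:1]\[CH:9]=[CH2:3])ccn1.[N:5]#[N:6]`

One class holds both reactions shown: taken from left to right as drawn, either one is a retro-Diels-Alder loss of dinitrogen from a 3,6-dihydropyridazine to a diene.

The 3-furyl member and the 4-pyridyl member have the same six-membered ring on the left-hand side, with two neighbouring nitrogen atoms in it and one substituent on it. In ring order the atoms are C2, C1, C9, C3, N6 and N5, with double bonds at C1-C9 and N6-N5; C2 carries the substituent, and C3 is a methylene carbon. On the right-hand side each member has two separate molecules, an open-chain diene and dinitrogen. In both members C2-N5 breaks and C3-N6 breaks, and the ring is gone. C2-C1 rises to a double bond, C9-C3 rises to a double bond, and C1-C9 drops to a single bond, which leaves the chain C2, C1, C9, C3 with a double bond at each end. N6-N5 rises to a triple bond in dinitrogen. The one group that changes is the substituent: a 3-furyl ring in the 3-furyl member, a 4-pyridyl ring in the 4-pyridyl member. On the left-hand side this group sits directly on C2, an atom whose bonds change. On the right-hand side it sits on C2 again, now a doubly bonded end of the diene.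

Reactants and products keep the structures optimised at B3LYP-D3(BJ)/def2-SVP, at whichever level their energy is computed; the four reaction energies are electronic energies, computed for the gas phase; two reaction energies within 1.0 kcal/mol of each other are too close to call; otherwise the more negative one is named as the lower; right-hand side less left-hand side, taken between the separate, relaxed molecules of the two sides: that is either member's reaction energy.

At B3LYP-D3(BJ)/def2-SVP the reaction energy of the 3-furyl member is -36.5 kcal/mol and that of the 4-pyridyl member -35.1 kcal/mol: a difference of 1.4 kcal/mol, and the 3-furyl member lies lower.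

The reaction energies at B3LYP-D3(BJ)/def2-TZVP are -42.6 kcal/mol (the 3-furyl member) and -41.4 kcal/mol (the 4-pyridyl member): a difference of 1.2 kcal/mol, and the 3-furyl member lies lower.

Subtracting the 3-furyl member's reaction energy from the 4-pyridyl member's gives the energy of a formal exchange: the 4-pyridyl member's reaction forwards, the 3-furyl member's backwards.

As the level changes, the 3-furyl member's reaction energy shifts by -6.1 kcal/mol, the 4-pyridyl member's by -6.3 kcal/mol; the difference reads +1.4 kcal/mol at B3LYP-D3(BJ)/def2-SVP and +1.2 kcal/mol at B3LYP-D3(BJ)/def2-TZVP and so changes by 0.2 kcal/mol.

The count for this class covers 315 pairs built from 253 reactions: one reaction energy shifts by 6.1 kcal/mol and a pair's difference by 0.3 kcal/mol (median sizes); in eight pairs out of ten the difference changes by 0.7 kcal/mol at most; of 240 pairs with a lower member at B3LYP-D3(BJ)/def2-SVP, that member is still the lower at B3LYP-D3(BJ)/def2-TZVP in 224, the other one in none, and the call is too close in 16; the pairs counted for the class include this pair.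

Given a further pair from this class, the difference at B3LYP-D3(BJ)/def2-SVP is kept as the estimate at B3LYP-D3(BJ)/def2-TZVP, with 0.7 kcal/mol either way covering eight cases out of ten; of the 240 ranked pairs the ranking survives in 224; one reaction energy alone shifts by 6.1 kcal/mol in the median, at least double the 0.3 kcal/mol of a difference; the counts compare one setting with the other and give no verdict on either level.

Held against that rule, this pair's difference changes by 0.2 kcal/mol, within the rule's 0.7 kcal/mol; the ranking is the same both times: the 3-furyl member lies lower at B3LYP-D3(BJ)/def2-SVP and at B3LYP-D3(BJ)/def2-TZVP.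

How often such an estimate holds was counted on some computed cases of the class; for further cases it may hold less often.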